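`CC(=O)O/[CH:9]=[CH:2]/[CH:5]=[CH2:1].C[N:4]=[O:7]`

Student: When somebody quotes the barrier of this cycloaddition, which number do they mean?

Tutor: Start with the ring in which the bonds change. At the transition state the reacting atoms C9, C2, C5, C1, O7 and N4 form a ring of six, and its shape is endo. The diene `CC(=O)O/[CH:9]=[CH:2]/[CH:5]=[CH2:1]` carries an acetoxy group on C9 and ends in the methylene carbon C1. Its partner `C[N:4]=[O:7]` brings the nitrogen N4, which bears a methyl group, and the oxygen O7. Two bonds form: C9-N4 closes at the acetoxy end and C1-O7 closes at the methylene end. Inside the ring, C2-C5 rises to a double bond, C9-C2 drops to a single bond, C5-C1 drops to a single bond, and N4-O7 drops to a single bond. What comes out is `CC(=O)O[C@H:9]1[CH:2]=[CH:5][CH2:1][O:7][N:4]1C`.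

That is one saddle point. How high does it stand, and how many correct numbers can describe that height? A convention comes before any number: unless something else is named, an energy here is an electronic energy at ωB97M-V/def2-TZVP on geometries from B3LYP-D3(BJ)/def2-SVP in the gas phase, and a barrier is counted from the separated molecules. Under that convention the calculation finds an 11.8 kcal/mol barrier in electronic energy above the separated molecules at ωB97M-V/def2-TZVP//B3LYP-D3(BJ)/def2-SVP in the gas phase.

Now change the kind of energy. With the vibrational ground state included, the climb comes out as a 14.1 kcal/mol barrier in electronic energy with zero-point energy above the separated molecules at ωB97M-V/def2-TZVP//B3LYP-D3(BJ)/def2-SVP in the gas phase. The thermal terms then lead to a 13.0 kcal/mol barrier in enthalpy above the separated molecules at ωB97M-V/def2-TZVP//B3LYP-D3(BJ)/def2-SVP in the gas phase. What happens on the way to free energy? Here going from electronic energy to free energy (harmonic, 1 atm) at B3LYP-D3(BJ)/def2-SVP in the gas phase raises the barrier, counted from the separated molecules, by 15.4 kcal/mol, and the computed result is a 27.2 kcal/mol barrier in free energy (harmonic, 1 atm) above the separated molecules at ωB97M-V/def2-TZVP//B3LYP-D3(BJ)/def2-SVP in the gas phase.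

A free energy also needs a standard state. The standard state of a free energy for dissolved species is a fixed reference concentration of each species, in place of the fixed reference pressure used for a gas. On that footing the same saddle point has a 25.3 kcal/mol barrier in free energy (harmonic, 1 M) above the separated molecules at ωB97M-V/def2-TZVP//B3LYP-D3(BJ)/def2-SVP in the gas phase.

Next, keep the geometries and change the level of theory. Side by side, the barrier in electronic energy above the separated molecules in the gas phase, always with the saddle point and the minima on both sides as optimised at B3LYP-D3(BJ)/def2-SVP, comes to 2.9 kcal/mol at B3LYP-D3(BJ)/def2-SVP, 8.0 kcal/mol at M06-2X/6-31G(d), 7.6 kcal/mol at ωB97X-D/def2-SVP and 11.8 kcal/mol at ωB97M-V/def2-TZVP. Against the level of the geometries themselves, going from B3LYP-D3(BJ)/def2-SVP to M06-2X/6-31G(d)//B3LYP-D3(BJ)/def2-SVP, in electronic energy in the gas phase, raises the barrier, counted from the separated molecules, by 5.1 kcal/mol. Likewise, going from B3LYP-D3(BJ)/def2-SVP to ωB97X-D/def2-SVP//B3LYP-D3(BJ)/def2-SVP, in electronic energy in the gas phase, raises the barrier, counted from the separated molecules, by 4.7 kcal/mol.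

One choice is still open, the treatment of the low vibrational modes in the free energy. With that treatment switched, the optimised structures yield a 27.4 kcal/mol barrier in free energy (low modes after Grimme, 1 atm) above the separated molecules at ωB97M-V/def2-TZVP//B3LYP-D3(BJ)/def2-SVP in the gas phase.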